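Look first at the groups on the reacting atoms in this reaction: `CC(=O)[N-:3][N+:7](C)=[CH2:4].C[C:2]#[CH:5]>>CC(=O)[N:3]1[N:7](C)[CH2:4][C:2](C)=[CH:5]1`. The step drawn here, read from left to right, is a 1,3-dipolar cycloaddition of an azomethine imine to an alkyne. What sits on N3? An acetyl group, and N3 carries the formal negative charge. Its neighbour N7 carries a methyl group and the formal positive charge, and N7 is double-bonded to C4, a methylene end with two hydrogens. In `[CH2:4]=[N+:7](C)[N-:3]C(C)=O` you therefore have three atoms in a row, N3, N7 and C4, with the two formal charges on the two nitrogens and a bare methylene at the other end.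

And the partner? `[CH:5]#[C:2]C` is propyne. C2 and C5 are joined by a triple bond, C2 carries a methyl group, and C5 carries a hydrogen. The two ends of the alkyne differ, and you need to see which end goes where. The drawn step joins C2, the carbon with the methyl group, to the methylene end C4. C5, the carbon with the hydrogen, meets N3, the nitrogen with the acetyl group.

Which bonds change? Two bonds form, C4-C2 and N3-C5. C4-N7 drops to a single bond. C2-C5 is drawn triple on the left and double on the right. What about the formal charges? Both are gone on the right.

What is new in `CC(=O)[N:3]1[CH:5]=[C:2](C)[CH2:4][N:7]1C`? A five-membered ring closes through the two new bonds, with N3 and N7 as neighbours in it. N3 bears the acetyl group, N7 its methyl group, C4 two hydrogens, C2 the methyl group and C5 one hydrogen.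

Electronic energies in the gas phase, barriers from the separated molecules; both levels on geometries from B3LYP-D3(BJ)/def2-SVP. Between M06-2X/def2-TZVP and ωB97M-V/def2-TZVP this step's barrier moves by -0.7 kcal/mol: from 13.3 kcal/mol to 12.6 kcal/mol. The 53 steps of its class computed alike show -0.8 kcal/mol in the median for that change, eight of ten between -1.3 kcal/mol and -0.4 kcal/mol: this step lies inside that span. For a next step of this class computed alike: add the class's median to the barrier at M06-2X/def2-TZVP and allow for 0.5 kcal/mol: in eight of ten or more of these steps the sum lay that near the barrier at ωB97M-V/def2-TZVP. On this step itself 13.3 kcal/mol with the median added gives 12.5 kcal/mol, 0.1 kcal/mol from the 12.6 kcal/mol at ωB97M-V/def2-TZVP: within that allowance; taken as it is, the barrier at M06-2X/def2-TZVP misses that at ωB97M-V/def2-TZVP by 0.7 kcal/mol; this step is one of the 53 steps counted.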